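`Cl[C:6]1=[CH:7][CH:1]=[CH:9]C1.FC[CH:3]=[O:2]`

The ring of six atoms in which the bonds change at the transition state runs C6, C7, C1, C9, O2, C3, and here it is for the chloro member: `Cl[C:6]1=[CH:7][CH:1]=[CH:9]C1.FC[CH:3]=[O:2]>>FC[C@@H:3]1[C@@:6]2(Cl)C[C@H:9]([CH:1]=[CH:7]2)[O:2]1`. The methyl member is the same reaction with a different group on C6: `C[C:6]1=[CH:7][CH:1]=[CH:9]C1.FC[CH:3]=[O:2]>>C[C@@:6]12C[C@@H:9]([CH:1]=[CH:7]1)[O:2][C@H:3]2CF`.

Reading the drawing: the diene `Cl[C:6]1=[CH:7][CH:1]=[CH:9]C1` is a five-membered ring, with a methylene carbon linking its two ends, C6 and C9. The aldehyde `[O:2]=[CH:3]CF` brings C3 and O2. C6-C3 forms and C9-O2 forms, two new bonds. C3-O2 drops to a single bond, C6-C7 and C1-C9 drop to single bonds, and C7-C1 rises to a double bond. The aldehyde is identical in both members, and the shape of the transition state is endo in both.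

The varied group sits directly on C6, an atom that gains a bond. It is one atom away from C7, and C9 lies across the ring from it. So the questions to keep in mind: what does the exchange do to the barrier? Does the new bond at C6 look different at the transition state? Does the new bond at the opposite end of the diene? What charge does C6 carry? Where does the step end?

Energies, for later reference: unless something else is named, an energy here is an electronic energy at ωB97M-V/def2-TZVP on geometries from B3LYP-D3(BJ)/def2-SVP in the gas phase and a barrier is counted from the separated molecules. On the barrier, going from the methyl member to the chloro member raises the barrier in electronic energy above the separated molecules at ωB97M-V/def2-TZVP//B3LYP-D3(BJ)/def2-SVP in the gas phase by 1.4 kcal/mol, from 16.5 kcal/mol to 17.9 kcal/mol.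

Now the two transition states, side by side. A note on the quantities: the charges are IAO charges and the bond orders are of Wiberg's kind, in the IAO basis, at B3LYP-D3(BJ)/def2-SVP. As for where each sits on the path, the transition state is central in both members.

C6-C3 is the bond to ask about next, with the group on one of its ends, and then C9-O2 at the opposite end of the diene. How long is each, and what charges do C9, C3 and O2 carry? The two members are about the same in the C6-C3 distance, the C9-O2 distance, the charge on C9, the charge on C3 and the charge on O2, all at the transition state.

C6 is the atom that carries the group. At this atom, the charge on C6 at the transition state of the methyl member, 0.02 e, is more positive than that at the transition state of the chloro member, -0.01 e.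

Then the end of the step, where both products hold the two new bonds and C7-C1 is the double bond of the new ring. The reaction energy in electronic energy between the separate, relaxed molecules of the two sides at ωB97M-V/def2-TZVP//B3LYP-D3(BJ)/def2-SVP in the gas phase for the methyl member, -14.7 kcal/mol, and that for the chloro member, -14.0 kcal/mol, are about the same.

Last, the barrier once more: the barrier in electronic energy above the separated molecules at B3LYP-D3(BJ)/def2-SVP in the gas phase for the methyl member, 12.0 kcal/mol, is lower than that for the chloro member, 13.8 kcal/mol.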